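We begin at the reactant end of the path, with `C[CH:2]([C:1](C#N)=[O:4])[NH2:8]`, and we read it atom by atom. C1 is the carbonyl carbon: it holds O4 by a double bond, it carries the cyano group, and it is joined to C2. C2 carries the methyl group, a hydrogen and the amino nitrogen N8. The nitrogen and the oxygen therefore stand on neighbouring carbons.

The other end of the path is `C[CH:2]1[O:4][C:1]1(C#N)[NH2:8]`. Here C1, C2 and O4 make a three-membered ring. C1 holds N8 and the cyano group, and C2 keeps its methyl group and its hydrogen. Laying the two drawings side by side, we can write down the list of changes on the board. C1-N8 forms. C2-O4 forms. C2-N8 breaks. C1-O4 drops to a single bond. The two carbons stay joined in both drawings. So two bonds form and one breaks: the amino group has changed carbons, and the oxygen now bridges the two. At the transition state the reacting atoms form a ring of four atoms.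

We want to follow this along the path, and two conventions go on the board. Barriers are counted from the minimum at the reactant end of the path; unless something else is named they are given in electronic energy, in the gas phase, at B3LYP-D3(BJ)/def2-SVP. For the bonds, the bond orders are of Wiberg's kind, in the IAO basis.

We keep our eyes on N8, on O4 and on C2. At 24% of the stretch of the path in which the bonds change the electronic energy at B3LYP-D3(BJ)/def2-SVP in the gas phase is 33.9 kcal/mol above the minimum at the reactant end of the path, with C1-N8 at 1.76 Å (bond order 0.39), C2-O4 at 2.40 Å (0.08), C2-N8 at 1.60 Å (0.89).

Where does the transition state lie on this stretch? The transition state lies at 57% of the stretch of the path in which the bonds change. How high is it? The climb comes out as a 69.5 kcal/mol barrier in electronic energy above the minimum at the reactant end of the path at B3LYP-D3(BJ)/def2-SVP in the gas phase. Beside it stands a 70.3 kcal/mol barrier in electronic energy above the minimum at the reactant end of the path at ωB97M-V/def2-TZVP//B3LYP-D3(BJ)/def2-SVP in the gas phase.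

How far have the bond changes come at that saddle point? Judged by how far the bond changes have come at the transition state, 55% on average (under 40% early, over 60% late), the transition state is central; the per cent of the stretch says where it lies on the way, which is another measure. Which of the two new bonds is further along there, C1-N8 or C2-O4? At the transition state, C1-N8 is further along than C2-O4. And how does C2-O4 stand against C2-N8, the bond that breaks? At the transition state, C2-O4 is less advanced than C2-N8.

Do C1-N8 and C2-O4 change together or one after the other? Along the path C1-N8 changes before C2-O4. Where does each of them reach the midpoint of its change? C1-N8 reaches half of its change at 36% of the stretch of the path in which the bonds change, and C2-O4 reaches half of its change at 67% of that stretch. And C2-N8? C2-N8 reaches half of its change at 52% of that stretch. Along the path the bonds change in one stage.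

Now we go to the other side of the barrier and look again at O4 and C2, and at N8 on C1. At 99% of the stretch of the path in which the bonds change the electronic energy at B3LYP-D3(BJ)/def2-SVP in the gas phase is 37.9 kcal/mol above the minimum at the reactant end of the path, with C1-N8 at 1.42 Å (bond order 1.04), C2-O4 at 1.69 Å (0.84), C2-N8 at 2.44 Å (0.03). At 99% of that stretch the path is not yet at its end: the energy there lies 23.3 kcal/mol above the minimum at the product end of the path. The calculation finds a reaction energy in electronic energy between the minima at the two ends of the path at B3LYP-D3(BJ)/def2-SVP in the gas phase that comes to 14.6 kcal/mol.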